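Which bonds have to be made and broken in `[H]/N=[CH:1]\[CH:8](O)/[C:3](C)=[N:9]\[H]>>[H]/N=[CH:1]\[NH:9]/[C:3](C)=[CH:8]/O`, and how high is the barrier of this step?

N9-C1 has to form and C8-C1 has to break. In the same step, C3-C8 rises to a double bond and N9-C3 drops to a single bond. Steps of two public data sets, computed anew, with the same pattern of forming, breaking and order-changing bonds between the same elements make up its class.

Let us go through the reactant slowly. It is an open chain, and C8 is joined to both C1 and C3. C8 also carries a hydroxyl group and one hydrogen, which makes it a saturated carbon bearing an alcohol function. C1 is the carbon of an imine: it bears one hydrogen and a double bond to a nitrogen with a hydrogen of its own. That nitrogen has no label, and none of its bonds changes. C3 is the carbon of a second imine: it bears a methyl group and a double bond to N9, and N9 bears one hydrogen. So two imine units stand on either side of C8.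

In the reactant, N9 and C1 are linked only through C3 and C8. At the saddle point, the reacting atoms C1, C8, C3 and N9 form a ring of four atoms. The unit that changes its partner is C1 with its hydrogen and its imine nitrogen: it leaves C8 and ends up on N9. Every hydrogen stays on the atom that holds it in the reactant.

The product is again an open chain. What is new in it is the link from N9 to C1, which gives N9 two carbon neighbours and its hydrogen, and the double bond between C3 and C8. C3 now bears the methyl group and N9, and C8 bears the hydroxyl group and its hydrogen, which makes the new end of the molecule an enol.

The geometries come from B3LYP-D3(BJ)/def2-SVP; the barriers, electronic energies in the gas phase, count from the minimum at the reactant end of the path. The barrier of this step: 71.7 kcal/mol at B3LYP/def2-SVP; 71.3 kcal/mol at B3LYP-D3(BJ)/def2-SVP; the move, -0.4 kcal/mol. That move has a median of -0.1 kcal/mol in its class (282 steps computed alike) and runs from -0.8 kcal/mol to +0.5 kcal/mol in eight of ten: this step lies inside that span. A small median move, -0.1 kcal/mol: what counts on a next step of this class computed alike is the allowance, 0.7 kcal/mol around the barrier at B3LYP/def2-SVP with the median added: it held in eight of ten or more of these steps. For this step too the sum came within the allowance: 71.6 kcal/mol, 0.3 kcal/mol from its barrier at B3LYP-D3(BJ)/def2-SVP; with nothing added the two barriers lie 0.4 kcal/mol apart; this step is itself among the 282 steps counted.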